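I need the bonds to make and break in `FC1(F)CC(=[S:7])C1.CC(C)[C:4](=[O:8])[O:6][OH:3]>>FC1(F)CC(=[S:7]=[O:3])C1.CC(C)[C:4]([OH:8])=[O:6]`. S7-O3 has to form. H3-O8 has to form. O3-H3 has to break. O3-O6 has to break. That is my list, and I commit to it.

Now I read the partners. `FC1(F)CC(=[S:7])C1` is a four-membered carbon ring. One ring carbon carries two fluorines. The carbon across the ring carries S7 through a double bond. `CC(C)[C:4](=[O:8])[O:6][OH:3]` holds the chain C4, O6, O3, H3. O8 is doubly bonded to C4, and an isopropyl group sits on C4. So O3 parts from O6 and from H3 and ends up on S7. H3 ends up on O8. C4-O8 drops to a single bond. O6-C4 rises to a double bond. The two products are `O=S=C1CC(F)(F)C1` and `CC(C)C(=O)O`.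

The step drawn here, read from left to right, is an oxidation of a thiocarbonyl compound at sulfur to a sulfine (a thiocarbonyl oxide) by a peracid.

I take one saddle point for this step. It was optimised, with the minima on both sides, at B3LYP-D3(BJ)/def2-SVP in gas phase. Every other level here is a single point on those structures. Three questions stay open. How high is the barrier at each level? Where do the products stand at each level? How big is the shift between each level and the geometry's own?

From here on, energies are given in electronic energy at B3LYP-D3(BJ)/def2-SVP in the gas phase and a barrier is counted from the separated molecules, unless something else is named.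

I start at home. The calculation gives an 8.0 kcal/mol barrier at B3LYP-D3(BJ)/def2-SVP in the gas phase, in electronic energy, above the separated molecules. Next I take the dispersion term away and keep the basis set. That level yields an 11.2 kcal/mol barrier at B3LYP/def2-SVP//B3LYP-D3(BJ)/def2-SVP in the gas phase, in electronic energy, above the separated molecules. Two levels remain. Each uses another functional and another basis set than the geometry's own level. The computed value for the step is now a 21.7 kcal/mol barrier at M06-2X/def2-TZVP//B3LYP-D3(BJ)/def2-SVP in the gas phase, in electronic energy, above the separated molecules. The remaining level assigns the step an 18.6 kcal/mol barrier at ωB97X-D/def2-TZVP//B3LYP-D3(BJ)/def2-SVP in the gas phase, in electronic energy, above the separated molecules.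

Now the two ends of the step, in the same order of levels. The geometry's own level assigns a -34.2 kcal/mol reaction energy at B3LYP-D3(BJ)/def2-SVP in the gas phase, in electronic energy, between the separate, relaxed molecules of the two sides. Next comes a -33.9 kcal/mol reaction energy at B3LYP/def2-SVP//B3LYP-D3(BJ)/def2-SVP in the gas phase, in electronic energy, between the separate, relaxed molecules of the two sides. I write down a -46.2 kcal/mol reaction energy at M06-2X/def2-TZVP//B3LYP-D3(BJ)/def2-SVP in the gas phase, in electronic energy, between the separate, relaxed molecules of the two sides. The list closes with a -47.6 kcal/mol reaction energy at ωB97X-D/def2-TZVP//B3LYP-D3(BJ)/def2-SVP in the gas phase, in electronic energy, between the separate, relaxed molecules of the two sides.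

That leaves the shifts of the barrier, and I keep the order once again. I begin with the dispersion term itself. At B3LYP-D3(BJ)/def2-SVP, in electronic energy, the D3(BJ) dispersion term lowers the barrier, counted from the separated molecules, by 3.2 kcal/mol. Then I take the third level. Going from B3LYP-D3(BJ)/def2-SVP to M06-2X/def2-TZVP//B3LYP-D3(BJ)/def2-SVP, in electronic energy in the gas phase, raises the barrier, counted from the separated molecules, by 13.7 kcal/mol. One level is left to set against home. Going from B3LYP-D3(BJ)/def2-SVP to ωB97X-D/def2-TZVP//B3LYP-D3(BJ)/def2-SVP, in electronic energy in the gas phase, raises the barrier, counted from the separated molecules, by 10.6 kcal/mol.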